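`C[N-:3][N+:2]#[C:9]C(F)(F)F.COB(OC)/[CH:6]=[CH:4]/C`

The question is what exchanging the group on C6, dimethoxyboryl for isopropyl, does to the barrier and the transition state of this ring closure.

The answer starts from the structures. The dimethoxyboryl member is drawn as `C[N-:3][N+:2]#[C:9]C(F)(F)F.COB(OC)/[CH:6]=[CH:4]/C>>COB(OC)[C@H:6]1[N:3](C)[N:2]=[C:9](C(F)(F)F)[C@@H:4]1C`, and the isopropyl member as `C[N-:3][N+:2]#[C:9]C(F)(F)F.CC(C)/[CH:6]=[CH:4]/C>>CC(C)[C@H:6]1[N:3](C)[N:2]=[C:9](C(F)(F)F)[C@@H:4]1C`. Both start from the same molecule, `C[N-:3][N+:2]#[C:9]C(F)(F)F`, which has a methyl group on N3 and a trifluoromethyl group on C9, with N2 between them. N3 carries the negative formal charge and N2 the positive one. The alkene has a methyl group on C4 and the varied group on C6. In `COB(OC)/[CH:6]=[CH:4]/C` a boron atom carrying two methoxy groups is bonded to C6; in `CC(C)/[CH:6]=[CH:4]/C` it is a carbon carrying two methyl groups. Two bonds form, C9-C4 and N3-C6, and a ring of five atoms closes: C4, C6, N3, N2 and C9. C4-C6 drops to a single bond. N2 and C9 are joined by a triple bond as drawn in the reactant and by a double bond in the product.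

The group that varies therefore stands directly on a reacting atom, C6, which gains the bond to N3. C4, which gains the bond to C9, is its neighbour. The methyl groups and the trifluoromethyl group are common to both members.

Three questions are open. How high is the barrier in each member? How far has each new bond come at the transition state? Where does each member end?

For the energies, here the level is ωB97M-V/def2-TZVP//B3LYP-D3(BJ)/def2-SVP in the gas phase, energies are told in electronic energy and a barrier is measured from the separated molecules, save where something else is named. With the two alkenes side by side, going from the isopropyl member to the dimethoxyboryl member lowers the barrier in electronic energy above the separated molecules at ωB97M-V/def2-TZVP//B3LYP-D3(BJ)/def2-SVP in the gas phase by 2.5 kcal/mol, from 6.9 kcal/mol to 4.4 kcal/mol.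

Now the transition state of each member. To follow the bonds, bond orders are Wiberg bond orders in the IAO basis, at B3LYP-D3(BJ)/def2-SVP. The bond to ask about is N3-C6, on the carbon that bears the group. Then comes C9-C4, on the neighbouring carbon. How far has each come in the dimethoxyboryl member, how far in the isopropyl member, and how evenly do the two change?

The two members are about the same in the mean share of their change in bond order that the two forming bonds have made, the share of its change in bond order that C9-C4 has made, the share of its change in bond order that N3-C6 has made and the synchronicity, all at the transition state. Where on the path does the saddle point stand? In the calculation, the transition state is early in both members.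

The step ends at the closed rings `COB(OC)[C@H:6]1[N:3](C)[N:2]=[C:9](C(F)(F)F)[C@@H:4]1C` and `CC(C)[C@H:6]1[N:3](C)[N:2]=[C:9](C(F)(F)F)[C@@H:4]1C`, each with its group still on C6. For this end of the path, the reaction energy in electronic energy between the separate, relaxed molecules of the two sides at ωB97M-V/def2-TZVP//B3LYP-D3(BJ)/def2-SVP in the gas phase for the dimethoxyboryl member, -71.3 kcal/mol, is higher than that for the isopropyl member, -75.0 kcal/mol.

As a last comparison, with the same two structures, the barrier in electronic energy above the separated molecules at B3LYP-D3(BJ)/def2-SVP in the gas phase for the isopropyl member, 1.2 kcal/mol, is higher than that for the dimethoxyboryl member, -2.3 kcal/mol.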